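`CS[C:6](=[S:9])[O:2][CH2:7][C@@H:8](C)F`

Six atoms make up the ring in which the bonds change at the saddle point: H8, S9, C6, O2, C7 and C8. The reaction drawn over these atoms is `CS[C:6](=[S:9])[O:2][CH2:7][C@@H:8](C)F>>CS[C:6]([SH:9])=[O:2].C[C:8](F)=[CH2:7]`.

The step drawn here, read from left to right, is a Chugaev elimination.

What is the starting molecule? It is the single species `CS[C:6](=[S:9])[O:2][CH2:7][C@@H:8](C)F`, built around the thiocarbonyl carbon C6. C6 carries a double bond to S9, a single bond to O2 and a methylthio group. O2 is bonded to C7, a methylene carbon, and C7 is bonded to C8.

What sits at C8? This carbon is a stereocentre. It bears a methyl group, a fluorine atom and the hydrogen H8, along with its bond to C7.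

How are H8 and S9 related as drawn? They share no bond. They stand at the two ends of the chain S9, C6, O2, C7, C8, H8, and that chain holds every reacting atom.

Which bonds form and which break? One new bond forms, H8-S9. Two bonds break: H8-C8 and C7-O2. Three further bonds change their order: C8-C7 rises to a double bond, O2-C6 rises to a double bond, and C6-S9 drops to a single bond.

Which groups stay as they are? The methylthio group on C6, and the methyl group and the fluorine atom on C8, appear on neither list of changes.

What is new on the right-hand side? The one molecule has become two. In `CS[C:6](=[O:2])[SH:9]`, C6 bears a carbonyl oxygen, and S9 is now a thiol sulfur carrying the former H8. In `[CH2:7]=[C:8](C)F`, C7 is a methylene end, and C8 is an alkene carbon that bears the methyl group and the fluorine atom and is no longer a stereocentre.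

In this class one molecule passes through the saddle point; level, geometries and harmonic frequencies: B3LYP-D3(BJ)/def2-SVP; an ideal gas, 298.15 K, 1 atm; barriers count from the reactant at its lowest located minimum.

Added here are the changes in zero-point energy and thermal enthalpy and the entropy term, which is minus the temperature times the change in entropy.

43.2 kcal/mol in electronic energy, 38.6 kcal/mol in free energy: a correction of -4.6 kcal/mol.

In the 109 reactions counted for this class the median correction is -4.8 kcal/mol, four in five from -5.9 kcal/mol to -3.2 kcal/mol; here it lies inside that range.

Among these reactions a correction of -4.8 kcal/mol brought the electronic barrier to the one in free energy, within a margin of 1.6 kcal/mol, in at least four cases in five.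

43.2 kcal/mol less 4.8 kcal/mol leaves 38.4 kcal/mol; computed: 38.6 kcal/mol; the gap, 0.2 kcal/mol, lies inside the margin.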